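`C[C:4](=O)[NH:5][CH2:2]C`

Take a look at the groups around the reacting atoms: C4 carries a methyl group and a carbonyl oxygen, N5 carries one hydrogen, and C2 carries a methyl group and two hydrogens, one of which is H2. Here is the reaction as drawn: `C[C:4](=O)[NH:5][CH2:2]C>>[H]/[N:5]=[CH:2]/C.C[CH:4]=O`. Steps of two public data sets, computed anew, with the same pattern of forming, breaking and order-changing bonds between the same elements make up its class.

What do you have on the left? You have one neutral molecule, a secondary amide. C4 is its carbonyl carbon, N5 is its nitrogen, and C2 is the methylene carbon of the ethyl group on that nitrogen. Notice that C2 and C4 are both bonded to N5 and have no bond to each other. The two methyl groups carry no label, and neither does the carbonyl oxygen. The carbon-oxygen double bond at C4 stands on both sides of the arrow, and the hydrogen on N5 stays where it is.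

Which bonds change? One bond forms: C4-H2. Two bonds break: C2-H2 and N5-C4. The remaining change is at C2-N5, which rises to a double bond. You can trace this in the labels: H2 leaves C2 and lands on C4, the atom on the other side of N5, while the amide's carbon-nitrogen link is lost. What does that do to the skeleton? One molecule comes apart into two neutral ones. At the saddle point, C2, H2, C4 and N5 form a ring of four atoms.

And what is new on the right? C4 now bears the former H2 as an aldehyde hydrogen, which gives acetaldehyde. The second molecule is an imine, ethanimine, with C2 bearing its methyl group and one hydrogen.

Electronic energies in the gas phase, barriers from the minimum at the reactant end of the path; both levels on geometries from B3LYP-D3(BJ)/def2-SVP. From B3LYP/def2-SVP to B3LYP-D3(BJ)/def2-SVP this step's barrier goes from 88.6 kcal/mol to 87.7 kcal/mol: by -0.9 kcal/mol. Among the 86 steps of its class computed alike the median move is -0.3 kcal/mol; between -0.7 kcal/mol and +0.2 kcal/mol lie eight of ten: this step lies under the lower end of that span. The class's median move, -0.3 kcal/mol, is small: what counts on a next step of this class computed alike is the allowance: the barrier at B3LYP/def2-SVP with the median added came within 0.5 kcal/mol of the barrier at B3LYP-D3(BJ)/def2-SVP in eight of ten or more of these steps. For this step the sum did not come within the allowance: 88.3 kcal/mol, 0.6 kcal/mol from its barrier at B3LYP-D3(BJ)/def2-SVP; without the median added the miss is 0.9 kcal/mol; this step is itself among the 86 steps counted.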